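`Br[C:3]#[N+:1][O-:8].C/[CH:4]=[CH:7]/C(F)(F)F`

Five atoms make up the ring in which the bonds change at the saddle point, C3, N1, O8, C7 and C4, in the step `Br[C:3]#[N+:1][O-:8].C/[CH:4]=[CH:7]/C(F)(F)F>>C[C@H:4]1[C:3](Br)=[N:1][O:8][C@@H:7]1C(F)(F)F`. As drawn, from left to right, this step is a 1,3-dipolar cycloaddition of a nitrile oxide to an alkene.

Which atoms meet? On the left, C3 carries the bromine and stands in a triple bond to N1, and N1 carries O8. The other molecule has the methyl group on C4 and the trifluoromethyl group on C7. Two bonds form, C3-C4 and O8-C7. C4-C7 drops to a single bond, and C3-N1 is drawn double in the product. The drawn product is a five-membered ring with the bromine still on C3.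

Where do the structures come from? The saddle point and the minima on both sides were optimised at B3LYP-D3(BJ)/def2-SVP. Every other level here is a single point on those geometries.

How high is the barrier at the level of the geometry? Unless something else is named, barriers are counted from the separated molecules and given in electronic energy, in the gas phase, at B3LYP-D3(BJ)/def2-SVP. The saddle point of this step carries a barrier that comes to 6.7 kcal/mol in electronic energy above the separated molecules at B3LYP-D3(BJ)/def2-SVP in the gas phase.

What do the single points give for this same saddle point? The same functional with another basis set yields a barrier that comes to 9.5 kcal/mol in electronic energy above the separated molecules at B3LYP-D3(BJ)/def2-TZVP//B3LYP-D3(BJ)/def2-SVP in the gas phase. Another functional on that basis set brings a barrier that comes to 14.8 kcal/mol in electronic energy above the separated molecules at M06-2X/def2-TZVP//B3LYP-D3(BJ)/def2-SVP in the gas phase.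

What lies between the two sides of the step? The calculation places a -49.2 kcal/mol reaction energy in electronic energy between the separate, relaxed molecules of the two sides at B3LYP-D3(BJ)/def2-SVP in the gas phase here. The first single point yields a -45.3 kcal/mol reaction energy in electronic energy between the separate, relaxed molecules of the two sides at B3LYP-D3(BJ)/def2-TZVP//B3LYP-D3(BJ)/def2-SVP in the gas phase. The second single point brings a -52.5 kcal/mol reaction energy in electronic energy between the separate, relaxed molecules of the two sides at M06-2X/def2-TZVP//B3LYP-D3(BJ)/def2-SVP in the gas phase.

How far does each single point stand from the level of the geometry? From B3LYP-D3(BJ)/def2-SVP to B3LYP-D3(BJ)/def2-TZVP//B3LYP-D3(BJ)/def2-SVP the barrier, counted from the separated molecules, rises by 2.8 kcal/mol; both barriers are in electronic energy in the gas phase. For the other functional, from B3LYP-D3(BJ)/def2-SVP to M06-2X/def2-TZVP//B3LYP-D3(BJ)/def2-SVP the barrier, counted from the separated molecules, rises by 8.1 kcal/mol; both barriers are in electronic energy in the gas phase.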